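In `c1c(F)cc(-c2ccc3c(c2)n([c:1]([O-:7])n3)C2CCCCC2)cc1C#N.C[CH2:4][Br:8]>>C1CC(CCC1)n1[c:1](nc2c1cc(cc2)-c1cc(C#N)cc(c1)F)[O:7][CH2:4]C.[Br-:8]`, the bond O7-C4 has to form and the bond C4-Br8 has to break. As drawn, the step is a halide displacement at carbon by an aryloxide. On the left, O7 carries the formal negative charge of the substrate and stands on C1, a ring carbon between the two nitrogens of a five-membered ring, one of which bears the cyclohexyl group. C4 is the methylene carbon of the bromoethane and bears Br8. On the right, O7 and C4 are bonded, an ethoxy group stands on C1, and Br8 is a bromide anion. How high is the saddle point between these two sides, and which of its several numbers is meant by the barrier? In which kind of energy is it given, and from which zero?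

To fix a reference, the scale is gas-phase electronic energy, from the separated molecules, unless noted. The neural network potential OrbMol v2 produced both geometries and energies. This step has a barrier of 7.2 kcal/mol, in electronic energy, above the separated molecules. The path started from a single initial conformer.

The kind of energy comes next. The treatment of low modes after Grimme gives each vibration an entropy between that of a harmonic oscillator and that of a free rotor, nearer the rotor the softer the vibration, while zero-point energy and enthalpy stay harmonic. The free-energy figure for the step is a barrier of 20.3 kcal/mol, in free energy (298 K and 1 atm, Grimme's treatment of low modes), above the separated molecules. The barrier measured from the separate molecules grows by 13.1 kcal/mol when free energy is used instead of electronic energy.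

From where is the barrier counted? Two partners offer two zeros for the count. Counting from the complex of both partners instead of the isolated molecules puts 11.3 kcal/mol on the electronic barrier. The step then shows a barrier of 18.5 kcal/mol, in electronic energy, above the complex of the two partners. The free-energy counterpart is a barrier of 20.0 kcal/mol, in free energy, above the complex of the two partners. The potential stands in for ωB97M-V/def2-TZVPD.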